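Let us look first at the groups around the reacting atoms in `FC(F)(F)[C:9](=[N+:4]=[N-:2])/[CH:7]=[N:8]/Cc1ccccc1>>FC(F)(F)[c:9]1[n:4][n:2][n:8](Cc2ccccc2)[cH:7]1`. On the left, C9 carries the trifluoromethyl group and the diazo unit, with N4 in the middle and N2 at the end of the chain. C9 is also joined to C7, a carbon bearing one hydrogen, and C7 is double bonded to the imine nitrogen N8. The benzyl group sits on N8, which makes N8 the ring atom that carries it on the right. We trace the chain on the board: N2, N4, C9, C7, N8. Its two ends are N2 and N8, and the one bond drawn as new is N8-N2, so a five-membered ring closes. In the ring as drawn, C7-C9 gains double-bond character, and N8-C7 and C9-N4 each drop to a single bond.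

The step drawn here, read from left to right, is a ring closure of an alpha-diazoimine to a 1,2,3-triazole.

We have one set of structures for this step: the saddle point and the minima on both sides are optimised at B3LYP-D3(BJ)/def2-SVP. Every other level we bring to the board is a single point on those structures. So three questions go up. How high is the saddle point above the reactant? How much energy does the ring closure release? And how far do these numbers differ from level to level?

The setting, unless another is named: electronic energy, B3LYP-D3(BJ)/def2-SVP, the gas phase, with a barrier measured from the reactant at its lowest located minimum. For the closure of N8-N2, the calculation gives a 5.9 kcal/mol barrier above the reactant at its lowest located minimum, in electronic energy at B3LYP-D3(BJ)/def2-SVP in the gas phase. The step as a whole comes with a -24.6 kcal/mol reaction energy between the reactant and the product, each at its lowest located minimum, in electronic energy at B3LYP-D3(BJ)/def2-SVP in the gas phase.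

Now we leave the structures alone and turn to the first of the other levels. The saddle point now carries a 9.7 kcal/mol barrier above the reactant at its lowest located minimum, in electronic energy at M06-2X/6-311+G(d,p)//B3LYP-D3(BJ)/def2-SVP in the gas phase. The two ends of the step are separated by a -26.6 kcal/mol reaction energy between the reactant and the product, each at its lowest located minimum, in electronic energy at M06-2X/6-311+G(d,p)//B3LYP-D3(BJ)/def2-SVP in the gas phase. Against the level of the geometry, from B3LYP-D3(BJ)/def2-SVP to M06-2X/6-311+G(d,p)//B3LYP-D3(BJ)/def2-SVP the barrier, counted from the reactant at its lowest located minimum, rises by 3.8 kcal/mol; both barriers are in electronic energy in the gas phase.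

We keep the functional's name on the board and write a new basis set beside it. Here we have a 10.3 kcal/mol barrier above the reactant at its lowest located minimum, in electronic energy at M06-2X/def2-TZVP//B3LYP-D3(BJ)/def2-SVP in the gas phase. For the whole step we write down a -26.2 kcal/mol reaction energy between the reactant and the product, each at its lowest located minimum, in electronic energy at M06-2X/def2-TZVP//B3LYP-D3(BJ)/def2-SVP in the gas phase. Set beside the starting level, from B3LYP-D3(BJ)/def2-SVP to M06-2X/def2-TZVP//B3LYP-D3(BJ)/def2-SVP the barrier, counted from the reactant at its lowest located minimum, rises by 4.4 kcal/mol; both barriers are in electronic energy in the gas phase.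

Next we change the functional and stay with that basis set. The saddle point has a 7.2 kcal/mol barrier above the reactant at its lowest located minimum, in electronic energy at PBE0-D3(BJ)/def2-TZVP//B3LYP-D3(BJ)/def2-SVP in the gas phase. The ring closure as a whole has a -28.8 kcal/mol reaction energy between the reactant and the product, each at its lowest located minimum, in electronic energy at PBE0-D3(BJ)/def2-TZVP//B3LYP-D3(BJ)/def2-SVP in the gas phase. Once again we go back to the starting level: from B3LYP-D3(BJ)/def2-SVP to PBE0-D3(BJ)/def2-TZVP//B3LYP-D3(BJ)/def2-SVP the barrier, counted from the reactant at its lowest located minimum, rises by 1.3 kcal/mol; both barriers are in electronic energy in the gas phase.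

One more name goes on the board, with the basis set of the level we took up at the start of this round. The saddle point now shows an 8.1 kcal/mol barrier above the reactant at its lowest located minimum, in electronic energy at ωB97X-D/6-311+G(d,p)//B3LYP-D3(BJ)/def2-SVP in the gas phase. For the step from end to end we note a -27.8 kcal/mol reaction energy between the reactant and the product, each at its lowest located minimum, in electronic energy at ωB97X-D/6-311+G(d,p)//B3LYP-D3(BJ)/def2-SVP in the gas phase. The entry against the starting level completes the column: from B3LYP-D3(BJ)/def2-SVP to ωB97X-D/6-311+G(d,p)//B3LYP-D3(BJ)/def2-SVP the barrier, counted from the reactant at its lowest located minimum, rises by 2.2 kcal/mol; both barriers are in electronic energy in the gas phase.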